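I begin with what the forecaster had. It could see the structures, the bonds that change, the level and the medium. It could see no number of the calculation.

I read the structures first. Partner A is `C[C:5](=[C:4]=O)C(C)C`, which bears C4 and C5, and partner B is `[O:9]=[CH:3]CC(F)F`, which bears C3 and O9. Partner A has a methyl group and an isopropyl group on C5, and C5 is doubly bonded to C4. C4 also carries a terminal oxygen. Partner B has a difluoroethyl chain on C3, and C3 is doubly bonded to O9. C5-C3 forms and C4-O9 forms. C5-C4 drops to a single bond and C3-O9 drops to a single bond. The drawn product holds a four-membered ring. That much is certain, and I fix it before going on.

Now I retrace the forecaster's reasoning. The forecaster reasoned that a lone pair on O9 would add easily into an empty orbital at C4. It expected C4-O9 to be fairly advanced at the transition state. It thought that the carbon-carbon bond would be barely developed there. It expected C5-C3 to stay long. The forecaster judged the transition state central, since one bond would be partly made and the other only incipient.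

The height came next. The forecaster reasoned that the two groups on C5 would raise the barrier somewhat. It thought that the difluoroethyl chain would make C3 more electrophilic and O9 slightly less basic. It expected the net effect of that chain to be small. The forecaster expected the climb of an uncatalysed addition. It guessed one figure for the barrier and one for each length.

I turn to the calculation, and to geometry. What does the top of the path look like? The saddle point carries a single imaginary frequency of 488i cm-1. Along the path the bonds change in one stage. Of the stretching of the two forming bonds in the imaginary mode, C5-C3 makes up 28%.

How long is the new carbon-carbon bond? The path closes with a C5-C3 distance of 1.57 Å at the product end of the path. Against that stands a C5-C3 distance of 2.23 Å at the transition state. The forecast of 2.40 Å for C5-C3 came out 0.17 Å too long.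

And the carbon-oxygen bond? Its path ends with a C4-O9 distance of 1.37 Å at the product end of the path. Against that stands a C4-O9 distance of 1.94 Å at the transition state. The forecast of 1.80 Å for C4-O9 came out 0.14 Å too short, which counts as a hit.

Lengths alone leave me short of a measure, so I need one. The charges are IAO charges and the bond orders are of Wiberg's kind, in the IAO basis, at B3LYP-D3(BJ)/def2-SVP. The two new bonds show C5-C3 with a bond order of 0.35 at the transition state and C4-O9 with a bond order of 0.33. The two old double bonds show C5-C4 with a bond order of 1.32 and C3-O9 with a bond order of 1.40. I put these on a common scale. C5-C3 has made 36% of its change in bond order, and C4-O9 has made 32% of its change in bond order. At the transition state, C5-C3 and C4-O9 are about equally far along, with a synchronicity of 0.93 at the transition state. That is more even than the forecaster's guess of a fairly advanced C4-O9 and a barely developed C5-C3. The two forming bonds have made 34% of their change in bond order on average at the transition state. The blind forecast that the transition state would be central does not hold: the transition state is early.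

Charge is my next question. C4 starts with 0.38 e on C4 at the reactant end of the path and reaches 0.46 e on C4 at the transition state. O9 starts with -0.36 e on O9 at the reactant end of the path and reaches -0.47 e on O9 at the transition state. Which way does charge run between the partners? Partner A has given up 0.14 e of charge at the transition state, and partner B has taken up 0.14 e of charge at the transition state. The frontier orbitals come beside that. The gap from the HOMO of partner A to the LUMO of partner B at B3LYP-D3(BJ)/def2-SVP, 4.6 eV, is smaller than the gap from the HOMO of partner B to the LUMO of partner A at B3LYP-D3(BJ)/def2-SVP, 6.7 eV.

Energy is what remains, and I need its terms settled. Barriers are counted from the separated molecules; unless something else is named they are given in electronic energy, in the gas phase, at M06-2X/def2-TZVP//B3LYP-D3(BJ)/def2-SVP. How do the two sides of the step compare? The calculation has a reaction energy in electronic energy between the separate, relaxed molecules of the two sides at M06-2X/def2-TZVP//B3LYP-D3(BJ)/def2-SVP in the gas phase that comes to -34.4 kcal/mol.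

What does it cost to bend the partners into shape? The electronic distortion energy of partner B at B3LYP-D3(BJ)/def2-SVP in the gas phase, 10.8 kcal/mol, is smaller than that of partner A, 21.3 kcal/mol. The bill for the whole climb comes next. The 21.3 kcal/mol of electronic energy to distort partner A, the 10.8 kcal/mol of electronic energy to distort partner B and the electronic interaction energy of -10.3 kcal/mol between them add up to the barrier of 21.8 kcal/mol in electronic energy above the separated molecules at B3LYP-D3(BJ)/def2-SVP in the gas phase.

How high is the climb across the methods? Keeping the structures of the saddle point and of the minima on both sides as B3LYP-D3(BJ)/def2-SVP gave them, the barrier in electronic energy above the separated molecules in the gas phase is 21.8 kcal/mol at B3LYP-D3(BJ)/def2-SVP, 27.3 kcal/mol at M06-2X/6-311+G(d,p), 25.3 kcal/mol at ωB97X-D/def2-SVP, 28.5 kcal/mol at ωB97X-D/def2-TZVP and 27.9 kcal/mol at M06-2X/def2-TZVP. The blind forecast of 27.0 kcal/mol for the barrier in electronic energy above the separated molecules at M06-2X/def2-TZVP//B3LYP-D3(BJ)/def2-SVP in the gas phase came out 0.9 kcal/mol too low, which counts as a hit.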